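Notes to self on what "the barrier" means for this cycloaddition. Start with the drawn structures. The diene is `N#C[c:2]1[cH:5][cH:8]o[cH:7]1`, a five-membered ring with one oxygen, and its cyano group sits on C2, next to the reacting carbon C7. The other reacting ring carbon, C8, bears only hydrogen and is joined to C5. The dienophile is `[CH2:1]=[CH:3]C#N`, with a cyano group on C3 and a plain methylene end at C1. Two bonds form, C8-C1 and C7-C3, and the product `N#C[C:2]1=[CH:5][C@H:8]2[CH2:1][C@@H:3](C#N)[C@@H:7]1O2` keeps the oxygen as a bridge between C7 and C8. C5-C2 rises to a double bond, while C1-C3 drops to a single bond. The reacting atoms form a ring of six atoms at the saddle point, and the path is the endo one.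

The forecaster reasoned that the ring would be a reluctant diene because it must give up its cyclic stabilisation. It reasoned that the cyano group on C2 should pull electron density out of the diene, so that the pairing with an electron-poor alkene should be poorly matched and the climb raised. For the reaction energy the forecaster argued that the gain from turning two pi bonds into two sigma bonds should be partly eaten up by that same loss in the bicyclic frame.

Convention for what comes next: the level is ωB97M-V/def2-TZVP//B3LYP-D3(BJ)/def2-SVP in the gas phase and the energies are given in electronic energy, unless something else is named; a barrier is counted from the separated molecules. For the saddle point the calculation gives a barrier of 21.8 kcal/mol in electronic energy above the separated molecules at ωB97M-V/def2-TZVP//B3LYP-D3(BJ)/def2-SVP in the gas phase. On the height of the climb, the blind forecast of 24.5 kcal/mol for the barrier in electronic energy above the separated molecules at ωB97M-V/def2-TZVP//B3LYP-D3(BJ)/def2-SVP in the gas phase lies 2.7 kcal/mol over the calculated value. The adduct comes out with a reaction energy of -13.3 kcal/mol in electronic energy between the separate, relaxed molecules of the two sides at ωB97M-V/def2-TZVP//B3LYP-D3(BJ)/def2-SVP in the gas phase. The blind forecast of -11.0 kcal/mol for the reaction energy in electronic energy between the separate, relaxed molecules of the two sides at ωB97M-V/def2-TZVP//B3LYP-D3(BJ)/def2-SVP in the gas phase lies 2.3 kcal/mol over the calculated value.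

Now the kind of energy. Zero-point energy is the vibrational energy that a molecule keeps even in its lowest vibrational state. With it included I get a barrier of 23.2 kcal/mol in electronic energy with zero-point energy above the separated molecules at ωB97M-V/def2-TZVP//B3LYP-D3(BJ)/def2-SVP in the gas phase. The enthalpy version is a barrier of 22.4 kcal/mol in enthalpy above the separated molecules at ωB97M-V/def2-TZVP//B3LYP-D3(BJ)/def2-SVP in the gas phase. The free-energy step is the one to remember: going from electronic energy to free energy (harmonic, 1 atm) at B3LYP-D3(BJ)/def2-SVP in the gas phase raises the barrier, counted from the separated molecules, by 14.2 kcal/mol. The number itself is a barrier of 36.0 kcal/mol in free energy (harmonic, 1 atm) above the separated molecules at ωB97M-V/def2-TZVP//B3LYP-D3(BJ)/def2-SVP in the gas phase. Treating the low modes differently leaves a barrier of 36.4 kcal/mol in free energy (low modes after Grimme, 1 atm) above the separated molecules at ωB97M-V/def2-TZVP//B3LYP-D3(BJ)/def2-SVP in the gas phase. Changing the standard state of the harmonic value yields a barrier of 34.1 kcal/mol in free energy (harmonic, 1 M) above the separated molecules at ωB97M-V/def2-TZVP//B3LYP-D3(BJ)/def2-SVP in the gas phase.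

Finally the starting point of the count. The two partners form a complex, and from there the same saddle point has a barrier of 28.8 kcal/mol in electronic energy above the complex of the two partners at ωB97M-V/def2-TZVP//B3LYP-D3(BJ)/def2-SVP in the gas phase. Its free-energy counterpart is a barrier of 32.3 kcal/mol in free energy (harmonic, 1 M) above the complex of the two partners at ωB97M-V/def2-TZVP//B3LYP-D3(BJ)/def2-SVP in the gas phase.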